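`CC[CH:8]=[N+:7]=[N-:1].C[C:3](C)=[CH2:5]`

Bonds to make: C8-C3 forms and N1-C5 forms. Nothing breaks outright. The reaction is `CC[CH:8]=[N+:7]=[N-:1].C[C:3](C)=[CH2:5]>>CC[C@H:8]1[N:7]=[N:1][CH2:5][C:3]1(C)C`, with `CC[CH:8]=[N+:7]=[N-:1]` as the three-atom partner C8, N7, N1 and `C[C:3](C)=[CH2:5]` bringing C3 and C5.

Reading the drawings: in the diazo compound C8 carries the ethyl group and a hydrogen, N7 has the formal positive charge and N1 the formal negative one. In the alkene C3 bears the two methyl groups and C5 is the methylene end. C8 goes to the carbon with the methyl groups, and terminal N1 goes to the methylene end. C3-C5 drops to a single bond, and C8-N7 drops to a single bond as well. The product `CC[C@H:8]1[N:7]=[N:1][CH2:5][C:3]1(C)C` is neutral, with a double bond drawn between N7 and N1, and its ring counts five members.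

At the saddle point the reacting atoms C8, N7, N1, C5 and C3 form a ring of five atoms.

Convention for my own later reference: barriers are counted from the separated molecules; unless something else is named they are given in electronic energy, in the gas phase, at B3LYP-D3(BJ)/def2-SVP. That level is also where the saddle point and the minima on both sides were optimised; every other level below is a single point on those structures.

How high is the climb at the geometry's own level, and what comes back on the product side? The optimised structures yield a 14.5 kcal/mol barrier in electronic energy above the separated molecules at B3LYP-D3(BJ)/def2-SVP in the gas phase. Across the whole step I get a reaction energy in electronic energy between the separate, relaxed molecules of the two sides at B3LYP-D3(BJ)/def2-SVP in the gas phase that comes to -32.7 kcal/mol.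

What does the number look like once the level is changed? Starting with the Pople-type basis, the single points return a 17.2 kcal/mol barrier in electronic energy above the separated molecules at M06-2X/6-311+G(d,p)//B3LYP-D3(BJ)/def2-SVP in the gas phase. As a shift, going from B3LYP-D3(BJ)/def2-SVP to M06-2X/6-311+G(d,p)//B3LYP-D3(BJ)/def2-SVP, in electronic energy in the gas phase, raises the barrier, counted from the separated molecules, by 2.7 kcal/mol. The product side here has a reaction energy in electronic energy between the separate, relaxed molecules of the two sides at M06-2X/6-311+G(d,p)//B3LYP-D3(BJ)/def2-SVP in the gas phase that comes to -38.6 kcal/mol.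

Then the triple-zeta level, where the calculation finds a 19.7 kcal/mol barrier in electronic energy above the separated molecules at M06-2X/def2-TZVP//B3LYP-D3(BJ)/def2-SVP in the gas phase. For the step as a whole there is a reaction energy in electronic energy between the separate, relaxed molecules of the two sides at M06-2X/def2-TZVP//B3LYP-D3(BJ)/def2-SVP in the gas phase that comes to -35.3 kcal/mol. Against the geometry's own level, going from B3LYP-D3(BJ)/def2-SVP to M06-2X/def2-TZVP//B3LYP-D3(BJ)/def2-SVP, in electronic energy in the gas phase, raises the barrier, counted from the separated molecules, by 5.2 kcal/mol.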